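In `O=C1CC[N+:7](=[CH2:3])[N-:6]1`, a five-membered ring holds a carbonyl group, two methylene groups and two adjacent nitrogens. N7 carries the formal positive charge and a double bond to C3, a methylene carbon outside the ring. N6 carries the formal negative charge and is bonded to the carbonyl carbon and to N7. In `CCCC[C:5]#[CH:9]`, a terminal alkyne, a butyl group sits on C5 and a single hydrogen on C9. The reaction as drawn is `O=C1CC[N+:7](=[CH2:3])[N-:6]1.CCCC[C:5]#[CH:9]>>CCCC[C:5]1=[CH:9][CH2:3][N:7]2CCC(=O)[N:6]21`. The step drawn here, read from left to right, is a 1,3-dipolar cycloaddition of an azomethine imine to an alkyne. Two bonds form. C3-C9 joins the methylene carbon to the alkyne carbon that bears the hydrogen, and N6-C5 joins the negatively charged nitrogen to the alkyne carbon that bears the butyl group. C3-N7 drops to a single bond, and the triple bond C5-C9 drops to a double bond. The product `CCCC[C:5]1=[CH:9][CH2:3][N:7]2CCC(=O)[N:6]12` has a new five-membered ring of N7, C3, C9, C5 and N6, which shares the two nitrogens with the original ring. C3 is now a methylene group between N7 and C9, C5 is doubly bonded to C9 and singly bonded to N6, and N6 and N7 carry no formal charge. Both barriers count from the separated molecules, at B3LYP-D3(BJ)/def2-SVP, with geometries and harmonic frequencies of that level, as ideal gases at 298.15 K and 1 atm each; in this class two molecules meet at the saddle point. To reach a free energy of activation the electronic barrier is corrected for zero-point energy, for thermal enthalpy and, through minus the temperature times its change, for entropy. The correction of +14.5 kcal/mol carries this step's electronic barrier, 2.4 kcal/mol, to the barrier in free energy, 16.9 kcal/mol. +13.9 kcal/mol is the entropy term by itself: where two molecules moved and turned freely, one unit does so at the saddle point, and the rest has become vibration. 392 steps counted for the class: a median correction of +13.9 kcal/mol, four in five between +12.7 kcal/mol and +15.4 kcal/mol; this step's correction lies inside that range. Expect a further step's barrier in free energy to be its electronic barrier plus 13.9 kcal/mol, with a margin of 1.5 kcal/mol, as in at least four of five counted steps of the class. Tried on this step: 2.4 kcal/mol and 13.9 kcal/mol add up to 16.3 kcal/mol; the calculation gives 16.9 kcal/mol: 0.6 kcal/mol off, inside the margin.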